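The step as drawn: `[Au+:4]<-1(<-[C:5](C)#[C:3]1c1c(c(cc(c1)OC)C(CCNC(c1ccccc1)=O)=[O:2])[NH2:6])<-[P:7](c1ccccc1)(c1ccccc1)c1ccccc1>>[Au:4](<-[P:7](c1ccccc1)(c1ccccc1)c1ccccc1)[C:3]1c2cc(OC)cc(c2[NH2+:6][C:5]=1C)C(CCNC(=O)c1ccccc1)=[O:2]`. Begin at the benzamide end, with a phenyl ring on an amide carbonyl, then the amide nitrogen and a chain of two methylene groups running to the ketone carbon that carries O2. That ketone sits on the aromatic ring ortho to the amine N6, which carries H6, and a methoxy group lies para to N6. The ring carbon on the other side of N6 holds the alkyne C3-C5, with a methyl on C5. The metal, Au4, sits on that alkyne side-on, through C3 and C5. At the start Au4 carries triphenylphosphine. What happens here is the attack of an ortho heteroatom on an aryl alkyne bound to gold. As the drawing has it, C5-N6 forms, and Au4-C5 breaks. Energies and structures were obtained with OrbMol v2, which is a neural network potential. The whole is a singly charged cation, computed without a counterion. This is a single step of the cycle, from a complex treated as formed. The new ring in the product has five members: N6, C5, C3 and the two aromatic carbons between them.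

The forecaster had the drawing, the kind of step, the method and a note on the starting form, and no number. The forecaster pictured the cationic gold sliding onto C3 as the step ran, leaving C5 open to attack, with the methyl there helping to carry the positive charge at the price of some crowding. The phosphine, opposite the alkyne and away from the attack, was taken as a strong donor keeping the bond to C3 firm. It judged N6 a weak nucleophile, with the ketone ortho to it drawing electron density and tying H6 to O2 in an internal hydrogen bond, and the para methoxy group only partly making up for this. It reasoned that closing the five-membered ring meant bending the alkyne to bring the nitrogen round to the far carbon, which argued for a moderate barrier. It counted the protonated, tetrahedral nitrogen of the gold-bound indole against the product, yet it expected the new carbon-nitrogen bond, the strong gold-carbon bond and the retained contact from H6 to O2 to carry the step downhill. From a downhill step the forecaster expected a somewhat early saddle point, with the metal already well away from C5 as it slid onto C3.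

OrbMol v2 imitates ωB97M-V/def2-TZVPD; a small network taught at this level on similar steps corrected its electronic energies. The electronic energies hold no zero-point energy. Barriers count from the first minimum, as gas-phase electronic energy. The step takes a 16.2 kcal/mol barrier. One initial conformer stands behind the barrier. For the barrier the forecast was 15.0 kcal/mol, 1.2 kcal/mol too low. The end lies 10.3 kcal/mol below the start. That leaves 26.5 kcal/mol for the reverse step. For the end minus the start the forecast stood at -10.0 kcal/mol, 0.3 kcal/mol too high. C5-N6 goes from 2.29 Å at the saddle point to 1.50 Å in the second minimum. The guess for C5-N6 in the transition structure, 2.05 Å, came out 0.24 Å too short. Au4-C5 is 2.72 Å in the transition structure, against 2.30 Å in the first minimum and 3.05 Å in the second minimum. The guess for Au4-C5 at the transition state, 2.80 Å, ended up 0.08 Å too long. At the saddle point Au4-C3 is 2.11 Å; it is 2.30 Å in the first minimum and 2.06 Å in the second minimum. C3-C5 passes from 1.23 Å in the first minimum to 1.26 Å at the transition state and to 1.34 Å in the second minimum. The angle Au4-C3-C5 reads 105° at the transition state, against 75° in the first minimum and 126° in the second minimum. The angle P7-Au4-C3 runs from 172° at the transition state to 169° in the second minimum. The contact H6···O2 goes from 2.0 Å in the first minimum to 2.1 Å at the transition state and to 2.4 Å in the second minimum.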